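Let us start with what the forecaster could see, and what not. On the board it had the reactant `C=[C:9](C)[NH:6][N:3](C)[CH3:1]`, the two products `[H]/N=[N+](\[CH2-])C` and `C=CC`, the list of bonds that change, and the method. It had no energy, no distance and no geometry of the saddle point.

We read the drawing ourselves. H1 sits on the methyl carbon C1, which is bonded to N3. N3 is bonded to N6, and N6 carries the isopropenyl carbon C9. In this step C1-H1 breaks, C9-H1 forms, and N6-C9 breaks. The atoms C1, N3, N6, C9 and H1 make a ring of five at the transition state. One fragment leaves as propene; the other is drawn with a positive formal charge on N3, a negative one on C1, and a double bond between N3 and N6.

Now the forecast. The forecaster reasoned that the charged fragment would be a costly species to make. It thought that a carbanion centre beside a cationic nitrogen would find only weak support. The forecaster judged that pulling a hydrogen from a plain methyl carbon should be unfavourable as well. The forecaster concluded that the step should run energetically upward, so it expected a transition state looking like the products. In that picture C1-H1 should be clearly stretched and N6-C9 should be largely parted. The forecaster argued that a ring of five would force awkward angles on the moving hydrogen, and that this should push the barrier up further.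

We turn to the geometry that the calculation gives. At the start we have C1-H1 measuring 1.11 Å at the reactant end of the path and N6-C9 measuring 1.39 Å. The saddle point shows C9-H1 at 1.35 Å and C1-H1 at 1.47 Å and N6-C9 at 2.04 Å at the transition state. It carries a single imaginary frequency of 1242i cm-1. What moves in that mode? For the hydrogen's new partner, C9-H1 makes up 53% of the stretching of the three forming and breaking bonds in the imaginary mode, and for its old one, C1-H1 makes up 46% of the stretching of the three forming and breaking bonds in the imaginary mode. For the remaining bond, N6-C9 makes up 1% of the stretching of the three forming and breaking bonds in the imaginary mode.

How far have the bonds changed at that point? A word on definitions: charges are IAO charges and bond orders are Wiberg bond orders in the IAO basis, at B3LYP-D3(BJ)/def2-SVP. The calculation gives a bond order of 0.52 for C9-H1 at the transition state, a bond order of 0.43 for C1-H1 and a bond order of 0.47 for N6-C9. The skeleton of the charged fragment has a bond order of 1.20 for C1-N3 and a bond order of 1.26 for N3-N6. Averaged over the ring's active bonds, the three forming and breaking bonds have made 56% of their change in bond order on average. As for the course of the path, the path runs in one stage.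

Now we need energies, and the convention goes on the board: the level is ωB97M-V/def2-TZVP//B3LYP-D3(BJ)/def2-SVP in the gas phase and the energies are given in electronic energy, unless something else is named; a barrier is counted from the minimum at the reactant end of the path. The calculation gives a 75.9 kcal/mol barrier in electronic energy above the minimum at the reactant end of the path at ωB97M-V/def2-TZVP//B3LYP-D3(BJ)/def2-SVP in the gas phase. For the whole step it gives a reaction energy of 32.7 kcal/mol in electronic energy between the minima at the two ends of the path at ωB97M-V/def2-TZVP//B3LYP-D3(BJ)/def2-SVP in the gas phase.

We go through the items one at a time. On the bond from the methyl carbon to the hydrogen: the blind forecast of 1.42 Å for C1-H1 at the transition state came out 0.05 Å too short, which counts as a hit. On the bond from nitrogen to the isopropenyl carbon: the forecast of 2.05 Å for N6-C9 came out 0.01 Å too long, which counts as a hit. On the place of the saddle point along the path: the blind forecast that the transition state would be late does not hold: the saddle point is central. On the height of the climb: the blind forecast of 48.0 kcal/mol for the barrier in electronic energy above the minimum at the reactant end of the path at ωB97M-V/def2-TZVP//B3LYP-D3(BJ)/def2-SVP in the gas phase came out 27.9 kcal/mol too low.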